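In `C[Si](C)(C)[CH:5]=[N+:1]=[N-:3].COC(=O)[C:9]#[C:7]C(F)(F)F>>COC(=O)[C:9]1=[C:7](C(F)(F)F)[N:3]=[N:1][C@@H:5]1[Si](C)(C)C`, the carbon C5 carries a trimethylsilyl group and one hydrogen, and it is joined through N1 to the terminal nitrogen N3. The alkyne carbon C9 bears the ester group, and its partner C7 bears the trifluoromethyl group. The step drawn here, read from left to right, is a 1,3-dipolar cycloaddition of a diazo compound to an alkyne. C5-C9 and N3-C7 are the two new bonds, and a five-membered ring closes. C5-N1 drops to a single bond, and C9-C7 goes from the triple bond of the alkyne to the double bond of the ring.

The forecaster reasoned that the ester and trifluoromethyl groups would pull down the empty orbital of the alkyne. It reasoned that the trimethylsilyl group would raise the filled orbital of the diazo compound and make C5 the nucleophilic end. The forecaster expected a cost from bending both linear fragments into a ring. The forecaster concluded that the orbital match would keep the barrier under that of a diazo compound and alkyne lacking such groups. The forecaster expected a negative reaction energy because two new sigma bonds would replace pi bonding. It reasoned that the saturated carbon bearing silicon would limit the energy released.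

The energies come next. Barriers are counted from the separated molecules; unless something else is named they are given in electronic energy, in the gas phase, at ωB97M-V/def2-TZVP//B3LYP-D3(BJ)/def2-SVP. The calculation gives a barrier in electronic energy above the separated molecules at ωB97M-V/def2-TZVP//B3LYP-D3(BJ)/def2-SVP in the gas phase that comes to 6.3 kcal/mol. The blind forecast of 11.0 kcal/mol for the barrier in electronic energy above the separated molecules at ωB97M-V/def2-TZVP//B3LYP-D3(BJ)/def2-SVP in the gas phase came out 4.7 kcal/mol too high.

Zero-point energy is the energy of vibration that every molecule retains at absolute zero. With that term included, the saddle point has a barrier in electronic energy with zero-point energy above the separated molecules at ωB97M-V/def2-TZVP//B3LYP-D3(BJ)/def2-SVP in the gas phase that comes to 7.5 kcal/mol. Enthalpy comes next, with a barrier in enthalpy above the separated molecules at ωB97M-V/def2-TZVP//B3LYP-D3(BJ)/def2-SVP in the gas phase that comes to 7.0 kcal/mol. Free energy is the following kind, and going from electronic energy to free energy (harmonic, 1 atm) at B3LYP-D3(BJ)/def2-SVP in the gas phase raises the barrier, counted from the separated molecules, by 16.5 kcal/mol. The saddle point then stands at a barrier in free energy (harmonic, 1 atm) above the separated molecules at ωB97M-V/def2-TZVP//B3LYP-D3(BJ)/def2-SVP in the gas phase that comes to 22.8 kcal/mol. Treating the low modes separately gives a barrier in free energy (low modes after Grimme, 1 atm) above the separated molecules at ωB97M-V/def2-TZVP//B3LYP-D3(BJ)/def2-SVP in the gas phase that comes to 22.9 kcal/mol. The change of standard state comes last, with a barrier in free energy (harmonic, 1 M) above the separated molecules at ωB97M-V/def2-TZVP//B3LYP-D3(BJ)/def2-SVP in the gas phase that comes to 20.9 kcal/mol. Combining that standard state with the treatment of the low modes gives a barrier in free energy (low modes after Grimme, 1 M) above the separated molecules at ωB97M-V/def2-TZVP//B3LYP-D3(BJ)/def2-SVP in the gas phase that comes to 21.0 kcal/mol.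

The path ends with a reaction energy of -59.3 kcal/mol in electronic energy between the minima at the two ends of the path at ωB97M-V/def2-TZVP//B3LYP-D3(BJ)/def2-SVP in the gas phase. The same two minima carry a reaction energy of -54.4 kcal/mol in electronic energy between the minima at the two ends of the path at B3LYP-D3(BJ)/def2-SVP in the gas phase. The step also has a reaction energy of -66.6 kcal/mol in electronic energy between the separate, relaxed molecules of the two sides at ωB97M-V/def2-TZVP//B3LYP-D3(BJ)/def2-SVP in the gas phase. The blind forecast of -52.0 kcal/mol for the reaction energy in electronic energy between the separate, relaxed molecules of the two sides at ωB97M-V/def2-TZVP//B3LYP-D3(BJ)/def2-SVP in the gas phase came out 14.6 kcal/mol too high.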